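What bonds change in the step `[CH:6]#[N+:5][NH-:7].Clc1cccc([C:3]#[N:9])c1>>Clc1cccc(-[c:3]2[nH:7][n:5][cH:6][n:9]2)c1`, and how high is its barrier in two kinds of calculation? Two bonds have to be made, C6-N9 and N7-C3, each running from one end of the nitrile imine to one end of the cyano group, and neither partner has a bond drawn as broken outright. The step drawn here, read from left to right, is a 1,3-dipolar cycloaddition of a nitrile imine to a nitrile. The nitrile imine is the parent one: C6 bears one hydrogen and a triple bond to N5, N5 carries the formal positive charge and a single bond to N7, and N7 bears one hydrogen and the formal negative charge. The nitrile is a benzonitrile with chlorine meta to the cyano group, whose carbon C3 stands on the benzene ring and is triply bonded to N9. The triple bonds C6-N5 and N9-C3 each drop to a double bond in the drawn product. New in the product is a neutral five-membered ring of three nitrogens and two carbons, with the chlorophenyl group on C3 and hydrogens on N7 and C6. On geometries from B3LYP-D3(BJ)/def2-SVP throughout: electronic energies in the gas phase, with barriers from the separated molecules. The barrier of this step: 6.0 kcal/mol at B3LYP-D3(BJ)/def2-SVP; 8.7 kcal/mol at B3LYP-D3(BJ)/def2-TZVP; the move, +2.7 kcal/mol. Eight of ten of the 39 steps of its class computed alike show a move between +2.6 kcal/mol and +4.2 kcal/mol, with a median of +3.6 kcal/mol: this step lies inside that span. The barrier at B3LYP-D3(BJ)/def2-TZVP of a next step computed alike is estimated by its barrier at B3LYP-D3(BJ)/def2-SVP with the class's median added, give or take 1.0 kcal/mol: of the steps counted, eight of ten or more bear that out. This step's own barriers, 6.0 kcal/mol at B3LYP-D3(BJ)/def2-SVP and 8.7 kcal/mol at B3LYP-D3(BJ)/def2-TZVP, differ by 2.7 kcal/mol; adding the median gives 9.6 kcal/mol and leaves 0.9 kcal/mol: within the allowance. This step does not belong to the 39 steps counted.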